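How far does the barrier of this step shift between two kinds of calculation, and what should I allow for on the next step of its sort?

Let us take it slowly, and start with the groups on the reacting atoms, which the drawing shows: `C[N:8]([O:9][CH:4](C)C)[C:5](N)=O>>C[N+:8]([O-:9])([C:5](N)=O)[CH:4](C)C`. Sorted by what happens to the bonds, this step stands with steps that start from one molecule, from two public data sets, recomputed alike, in which likewise a carbon-nitrogen bond forms and a carbon-oxygen bond breaks. Membership goes by the changing bonds and by which of them share an atom, not by what else the molecule bears; the largest member has 10 non-hydrogen atoms.

Now to this molecule. The reactant is an open chain and carries no formal charge. N8 bears three neighbours: a methyl group, O9 and the carbonyl carbon C5, and C5 in turn bears an amino group alongside its doubly bonded oxygen. O9 has two neighbours, N8 and C4. C4 is the central carbon of an isopropyl group, with two methyl groups and one hydrogen on it. C4 and N8 are both bonded to O9, so the two atoms that join in this step stand one atom apart in the reactant. The isopropyl group shifts from oxygen to nitrogen as a whole: the C4-O9 bond breaks and a new bond C4-N8 forms. In the product C4 is bonded to N8, which now bears four neighbours and a formal positive charge, while O9, bonded to N8 alone, carries a formal negative charge.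

Both barriers are electronic energies in the gas phase, counted from the minimum at the reactant end of the path, on geometries from B3LYP-D3(BJ)/def2-SVP. From B3LYP-D3(BJ)/def2-SVP to ωB97M-V/def2-TZVP this step's barrier goes from 78.3 kcal/mol to 77.6 kcal/mol: by -0.7 kcal/mol. Among the 120 steps of its class computed alike the median move is -0.6 kcal/mol; between -2.1 kcal/mol and +3.6 kcal/mol lie eight of ten: this step lies inside that span. Between B3LYP-D3(BJ)/def2-SVP and ωB97M-V/def2-TZVP the class moves by -0.6 kcal/mol in the median, less than the scatter around it: what counts on a next step of this class computed alike is the allowance, 4.2 kcal/mol around the barrier at B3LYP-D3(BJ)/def2-SVP with the median added: it held in eight of ten or more of these steps. With nothing added this step's barrier at B3LYP-D3(BJ)/def2-SVP lies 0.7 kcal/mol from the one at ωB97M-V/def2-TZVP; the class's median brings it to 77.7 kcal/mol, which is 0.1 kcal/mol off: within the allowance. The 120 steps counted include this step.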